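Question: for the rearrangement `C[C:5]1=[C:7](C)C[O:3][C:4](=O)O1>>C[C:5]1([C:7]2(C)C[O:3]2)O[C:4]1=O`, how high is the barrier, how long are the two new bonds at the saddle point, and where between reactant and product does the saddle point stand?

The forecaster could see the two drawn structures, the list of bonds that change, the method and the medium. It could see no energy, no distance and no bond order. The reactant `C[C:7]1=[C:5](C)O[C:4](=O)[O:3]C1` is a six-membered ring that holds a carbonate group and a double bond between C5 and C7, each of these two carbons bearing a methyl group. The product `C[C:7]1([C:5]2(C)O[C:4]2=O)C[O:3]1` holds two three-membered rings joined by the bond between C5 and C7. Between the two drawings C4-C5 forms, C7-O3 forms and C4-O3 breaks, and C5-C7 drops to a single bond. The reacting atoms C4, C5, C7 and O3 make up a ring of four atoms at the transition state.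

The forecaster reasoned that two small rings in the product, one of them carrying a carbonyl carbon, would make the product costly in energy. It reasoned that the reactant would be stabilised by delocalisation in its carbonate group, and that losing the bond from O3 to C4 would destroy part of this. The forecaster thought that the methyl groups would help somewhat by supporting positive character on their carbons, and that this help would count for little against the cost. The forecaster concluded that the product should lie high above the reactant, and that the transition state should be late and look like the product. For the lengths it expected both new bonds to be advanced at the saddle point. It guessed that the bond from O3 to C7 would be the shorter of the two, since it thought that a small ring would close more readily through oxygen. For the barrier it expected a very high value, of the kind it thought such rearrangements of stable conjugated rings would demand.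

Now the calculation, geometry first. The saddle point has lengths of 1.58 Å for C4-C5 and 1.97 Å for C7-O3 and 1.92 Å for C4-O3 at the transition state. The guess that C7-O3 would be the shorter new bond does not hold. On the two bonds to O3: C4-O3 at the transition state, 1.92 Å, is shorter than C7-O3, 1.97 Å. For what follows, the charges are IAO charges and the bond orders are of Wiberg's kind, in the IAO basis, at B3LYP-D3(BJ)/def2-SVP on the data set's geometries. On how far each bond has come: C4-C5 has made 69% of its change in bond order at the transition state, and C7-O3 has made 38% of its change in bond order. For the breaking bond, C4-O3 has made 65% of its change in bond order. The calculation also gives a C5-C7 bond order of 1.19. On the two new bonds: at the transition state, C4-C5 is further along than C7-O3. Over all three, on average the three forming and breaking bonds stand at 57% of their change in bond order at the transition state, and the calculation gives a synchronicity of 0.83 at the transition state. The charges at the four reacting atoms come out as 0.60 e on C4 at the transition state, -0.50 e on O3 and 0.19 e on C7, with 0.10 e on C5.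

The energies need a convention: barriers are counted from the reactant as the data set optimised it on its own; unless something else is named they are given in electronic energy, in the gas phase, at B3LYP-D3/TZVP. The energies are the RGD1 data set's own, at B3LYP-D3/TZVP; the set assigned the saddle point to this reaction with a trained classifier and reports no path followed from it at a DFT level; bond orders and charges are ours, at B3LYP-D3(BJ)/def2-SVP on the data set's geometries. The calculation gives a barrier of 88.9 kcal/mol in electronic energy at B3LYP-D3/TZVP in the gas phase (above the reactant as the data set optimised it on its own). Between the two sides it gives a reaction energy of 45.0 kcal/mol in electronic energy at B3LYP-D3/TZVP in the gas phase (between the molecules of the two sides, each as the data set optimised it on its own). For the way back it gives a reverse barrier of 43.9 kcal/mol in electronic energy at B3LYP-D3/TZVP in the gas phase (above the product as the data set optimised it on its own).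

The verdicts come item by item. On the barrier: the blind forecast of 55.0 kcal/mol for the barrier in electronic energy at B3LYP-D3/TZVP in the gas phase (above the reactant as the data set optimised it on its own) came out 33.9 kcal/mol too low. On the carbon-carbon bond: the blind forecast of 2.05 Å for C4-C5 at the transition state came out 0.47 Å too long. On the carbon-oxygen bond: the forecast of 1.95 Å for C7-O3 came out 0.02 Å too short, which counts as a hit. On the place of the saddle point: the blind forecast that the transition state would be late does not hold: this is a central transition state.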